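Bonds first. In `O=[C:8]1[CH:2]=[C:7](c2ccc(Br)cc2)[CH2:5]1>>O=[C:8]=[CH:2][C:7](c1ccc(Br)cc1)=[CH2:5]` C8-C5 breaks, and no new bond forms. The ring as drawn has four members, and it is gone on the right. C8-C2 rises to a double bond. C7-C5 rises to a double bond. C2-C7 drops to a single bond. The bromophenyl group stays on C7, and the oxygen stays on C8.

The step drawn here, read from left to right, is an electrocyclic ring opening of a cyclobutenone to a vinylketene.

Now my questions. How high is the barrier? Which energy do I mean when I say barrier? Does the number move when I change the kind of energy? Where do I start the count?

I settle the terms: the level here is ωB97M-V/def2-TZVP//B3LYP-D3(BJ)/def2-SVP in the gas phase and the kind of energy electronic energy, save where another is named; a barrier is measured from the reactant at its lowest located minimum. The calculation gives a barrier in electronic energy above the reactant at its lowest located minimum at ωB97M-V/def2-TZVP//B3LYP-D3(BJ)/def2-SVP in the gas phase that comes to 27.6 kcal/mol. Zero-point energy is next, and I write down a barrier in electronic energy with zero-point energy above the reactant at its lowest located minimum at ωB97M-V/def2-TZVP//B3LYP-D3(BJ)/def2-SVP in the gas phase that comes to 25.9 kcal/mol. Enthalpy is my next stop, where I find a barrier in enthalpy above the reactant at its lowest located minimum at ωB97M-V/def2-TZVP//B3LYP-D3(BJ)/def2-SVP in the gas phase that comes to 26.0 kcal/mol.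

The free energy of activation is the free energy of the transition state minus that of the reactant, the quantity that enters a rate constant. In its harmonic form I get a barrier in free energy (harmonic, 1 atm) above the reactant at its lowest located minimum at ωB97M-V/def2-TZVP//B3LYP-D3(BJ)/def2-SVP in the gas phase that comes to 26.0 kcal/mol. Now the low modes, treated after Grimme: I commit to a barrier in free energy (low modes after Grimme, 1 atm) above the reactant at its lowest located minimum at ωB97M-V/def2-TZVP//B3LYP-D3(BJ)/def2-SVP in the gas phase that comes to 26.0 kcal/mol. Written as a shift, the barrier, counted from the reactant at its lowest located minimum, falls by 1.6 kcal/mol when free energy (low modes after Grimme, 1 atm) takes the place of electronic energy at B3LYP-D3(BJ)/def2-SVP in the gas phase. The standard state is the last switch. Harmonic again, I have a barrier in free energy (harmonic, 1 M) above the reactant at its lowest located minimum at ωB97M-V/def2-TZVP//B3LYP-D3(BJ)/def2-SVP in the gas phase that comes to 26.0 kcal/mol. With the Grimme treatment I have a barrier in free energy (low modes after Grimme, 1 M) above the reactant at its lowest located minimum at ωB97M-V/def2-TZVP//B3LYP-D3(BJ)/def2-SVP in the gas phase that comes to 26.0 kcal/mol.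

That settles the kind of energy. Next, the starting point. One molecule stands on the left, so there are no two partners to separate. The calculation also counts from the path itself and arrives at a barrier in electronic energy above the minimum at the reactant end of the path at ωB97M-V/def2-TZVP//B3LYP-D3(BJ)/def2-SVP in the gas phase that comes to 27.6 kcal/mol.

Now, where the step leads. The opening shows a 1.5 kcal/mol reaction energy in electronic energy between the minima at the two ends of the path at B3LYP-D3(BJ)/def2-SVP in the gas phase. It carries a 2.1 kcal/mol reaction energy in electronic energy between the minima at the two ends of the path at ωB97M-V/def2-TZVP//B3LYP-D3(BJ)/def2-SVP in the gas phase.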